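`C[OH:2].[H]/N=C\[N:6]=[CH2:7]`

The O2-H2 bond of methanol, `CO`, is the bond that the opening step breaks. The partner is `[H]/N=[CH:8]\[N:6]=[CH2:7]`, a four-atom chain with two carbon-nitrogen double bonds. Atom by atom it has an imine nitrogen that bears a hydrogen, then the carbon C8, then the nitrogen N6, then the methylene carbon C7. With labels the two molecules are `[OH:2][CH3:3]` and `[H]/N=[CH:8]\[N:6]=[CH2:7]`. In the drawing N6 is doubly bonded to C7 and singly bonded to C8, and it has nothing else on it. Methanol brings three things to look at: the methyl carbon C3, the oxygen O2 and the hydroxyl hydrogen H2.

Which atoms of the two molecules get joined? Between the two sides of this step, in step 1 C7-H2 and N6-O2 form and O2-H2 breaks. Methanol is added to the double bond at the methylene end, with the oxygen on the nitrogen and the hydrogen on the carbon. The product is one molecule, `[H]/N=C\N(C)OC`, or with labels `[H]/N=[CH:8]\[N:6]([O:2][CH3:3])[CH3:7]`. Here is what the drawing tells. N6 has three single bonds: to C8, to O2 of a methoxy group, and to C7, which is a methyl carbon with the former H2 among its three hydrogens. C7-N6 drops to a single bond. The imine group at the other end of the chain and the methyl group on O2 are drawn as in the reactant.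

At the saddle point the reacting atoms O2, H2, C7 and N6 form a ring of four atoms. How long are the three changing bonds in that ring? The optimised structure has lengths of 1.29 Å for C7-H2 and 2.00 Å for N6-O2 and 1.40 Å for O2-H2 at the saddle point of step 1. For a second measure, bond orders are Wiberg bond orders in the IAO basis and charges are IAO charges, at B3LYP-D3(BJ)/def2-SVP on the data set's geometries. By that measure the ring shows a bond order of 0.52 for C7-H2 at the saddle point of step 1, a bond order of 0.52 for N6-O2 and a bond order of 0.34 for O2-H2. For the fourth side of the ring the calculation finds a bond order of 1.29 for C7-N6. The charges on three of the ring atoms come out as O2 with a charge of -0.45 e, H2 with a charge of 0.26 e and C7 with a charge of -0.32 e.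

One atom, one label, from the first structure to the last: that is our bookkeeping. Among like atoms of a molecule the calculations do not say which one carries a label on.

Now the second step, which has `[H]/N=[CH:8]\[N:6]([CH3:7])[O:2][CH3:3]` alone as its reactant. The part to look at is the row C3, O2, N6: the methyl carbon is on the oxygen, and the oxygen is on the nitrogen. N6 has three substituents in this drawing, and room for a fourth if it takes a formal positive charge. Which bond of that row changes? In step 2 C3-N6 forms and C3-O2 breaks. The methyl group is on the oxygen in the reactant and on the nitrogen in the product; the nitrogen-oxygen bond is drawn single on both sides. The product is `[H]/N=C\[N+](C)(C)[O-]`, with labels `[H]/N=[CH:8]\[N+:6]([O-:2])([CH3:7])[CH3:3]`. In it N6 has four single bonds and a formal positive charge. Its neighbours are C8, two methyl carbons, one of them C3, and O2. O2 bears a formal negative charge and has N6 as its only neighbour. No atom is gained or lost in this step: reactant and product are isomers.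

And the saddle point of this step? Its geometry comes with lengths of 1.93 Å for C3-O2 and 1.84 Å for C3-N6 at the saddle point of step 2. The two contacts of the methyl carbon have a bond order of 0.39 for C3-O2 and a bond order of 0.48 for C3-N6. The neighbouring bond from the nitrogen to the imine carbon has a bond order of 1.03 for N6-C8. The charges on the three atoms of the row are O2 with a charge of -0.55 e, C3 with a charge of -0.15 e and N6 with a charge of 0.05 e. Do other saddle points exist for either step?

From the first structure to the last, by the labels: C7-H2, N6-O2 and C3-N6 are there at the end and were not at the start; O2-H2 and C3-O2 were there at the start and are not at the end.

What does each of these two steps cost in energy?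

All energies here are electronic energies, without zero-point or thermal corrections, at B3LYP-D3/TZVP in the gas phase; a barrier counts from the side before its step, each molecule optimised on its own. Energies: the RGD1 data set's own, at B3LYP-D3/TZVP; bond orders and charges: ours, at B3LYP-D3(BJ)/def2-SVP on its geometries; the set tied each saddle point to its reaction by a trained classifier and reports no path followed from any of them at a DFT level. The data set lists step 2 in the opposite direction: there the side told here as the reactant is listed as the product, and the barrier told here is counted from the data set's own energies of the saddle point and of that side.

This chain is our joining of separate entries of the data set: one entry's product is the next entry's reactant, and its energies in the two entries agree within 0.05 kcal/mol. Whether a molecule would take this road is not something that the numbers say. In kcal/mol, with the starting molecules at zero: step 1 climbs by 70.5 to 70.5 and ends at 11.2; step 2 climbs by 70.6 to 81.8 and ends at 27.6.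

Two measures can be read from this: the largest barrier is step 2's, 70.6 kcal/mol; the largest rise, 81.8 kcal/mol, runs from the starting molecules to step 2's saddle point; both end at that saddle point: judged by electronic energy, no step of this chain is called the slowest. In detail, the saddle point of step 2 lies 81.8 kcal/mol above the starting molecules: the product of step 1 lies 11.2 kcal/mol above the starting molecules, and step 2's barrier of 70.6 kcal/mol comes on top of that. For the molecule in the middle there are two directions: the way on from the product of step 1, 70.6 kcal/mol to get over step 2's saddle point, is higher than the way back, 59.3 kcal/mol to get over step 1's. Over the whole chain, the largest rise of this chain, 81.8 kcal/mol, runs from the starting molecules to the saddle point of step 2. As for the last structure, the end of this chain lies 27.6 kcal/mol above the starting molecules. And at the top, the saddle point of step 2, 81.8 kcal/mol above the starting molecules, is the highest point of this chain.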